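We begin with what the forecaster could see: the drawn structures, the bonds that change and the question asked. It could see no number from any calculation. So we put the step on the board: `S1C[CH:8][N:5]=[C:1]1c1cc(OC)ccc1O.C(OC)(=O)[CH:4]=[CH2:9]>>COC([CH:4][CH2:9][C@H:8]1[N:5]=[C:1](c2c(ccc(c2)OC)O)SC1)=O`. The change drawn is an attack of a carbon radical on an alkene that bears an acceptor group.

Let us read the drawing. The substrate holds a five-membered ring with one sulfur and one nitrogen, and an aryl ring with hydroxy and methoxy groups hangs on it. C8 is drawn with the odd electron, and C1 bears the aryl ring. In the methyl acrylate, C9 is the terminal carbon and C4 carries the ester group. C8-C9 forms, C9-C4 turns into a single bond, and the product is drawn with the odd electron on C4.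

Now the forecaster's reasoning. The forecaster reasoned that the odd electron would be shared over C8, N5 and C1. It thought the sulfur and the hydroxyaryl ring could spread it further. The forecaster argued that addition would remove this delocalisation. It expected the new radical next to the ester to recover only part of it. The step should then be only moderately exothermic. Charge donated from the ring toward the acrylate should help. Attack at the unsubstituted C9 should cost little. The forecaster assumed that some binding between the partners would be lost at the saddle point, and that this would raise the barrier slightly. It concluded that its barrier should come from a balance of these effects. For the forming bond, the forecaster judged that the stabilised radical and moderate driving force would shift C8-C9 slightly shorter at the saddle point than in an early, strongly exothermic addition.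

The board now needs a convention: counting starts at the complex of both partners, in gas-phase electronic energy. A neural network potential named OrbMol v2 yielded the structures and energies.

How high is the step? The calculation shows a 12.2 kcal/mol barrier, and the blind forecast of 11.5 kcal/mol for the barrier ended up 0.7 kcal/mol too low. Beside it we note a reaction energy of -8.5 kcal/mol, from start to end of the path. Just one starting conformer and arrangement of the partners was followed.

Next come the bonds, picture by picture. The alkene bond shows C9-C4 measuring 1.33 Å at the path's start, C9-C4 measuring 1.37 Å at the saddle point and C9-C4 measuring 1.48 Å in the path's last minimum. In the ring we have N5-C8 of length 1.30 Å at the reactant end, N5-C8 measuring 1.36 Å at the saddle point and N5-C8 measuring 1.45 Å at the product end. On the other side of the nitrogen stand C1-N5 measuring 1.34 Å at the path's start, C1-N5 measuring 1.30 Å in the transition state and C1-N5 measuring 1.28 Å at the end of the path.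

Now the new bond. The computed structure shows a C8-C9 separation of 1.56 Å at the product end of the path. Beside that we write C8-C9 measuring 2.12 Å in the transition state, and the forecast of 2.23 Å for C8-C9 came out 0.11 Å too long. The potential was fitted to ωB97M-V/def2-TZVPD. A hydrogen bond that is not drawn joins a hydroxyl hydrogen of the substrate to N5 at all three points.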